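Here is the step on the board, so look at it with me: `Br[c:2]1[cH:4][cH:6]o[cH:9]1.N#C/[CH:8]=[CH:3]/C(F)(F)F>>N#C[C@@H:8]1[C@@H:6]2O[C@@H:9]([C:2](Br)=[CH:4]2)[C@H:3]1C(F)(F)F`. Which bonds have to be made? Read the labels on both sides and you find two new ones, C6-C8 and C9-C3. Is anything cut outright? No bond is lost entirely, but C6-C4 drops to a single bond, C2-C9 drops to a single bond, C8-C3 drops to a single bond, and C4-C2 rises to a double bond. Where do the substituents go? C2 keeps the bromine, C8 keeps the cyano group and C3 keeps the trifluoromethyl group, while the oxygen stays bonded to C6 and C9. The step drawn here, read from left to right, is a Diels-Alder reaction.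

The saddle point and the minima on both sides were optimised at B3LYP-D3(BJ)/def2-SVP. At that saddle point the reacting atoms form a ring of six atoms, and its shape is exo. Every other level you meet today is a single point on those geometries. How high is the barrier, then, and how far does its number differ from level to level? And what becomes of the reaction energy?

Let us fix the convention now: unless something else is named, an energy here is an electronic energy at B3LYP-D3(BJ)/def2-SVP in the gas phase, and a barrier is counted from the separated molecules.

What does leaving the geometry's own level do to the barrier? Take the other levels one at a time, and begin with this one: in electronic energy in the gas phase, the change from B3LYP-D3(BJ)/def2-SVP to B3LYP/6-31G(d)//B3LYP-D3(BJ)/def2-SVP raises the barrier, counted from the separated molecules, by 8.9 kcal/mol. Your next case is this: in electronic energy in the gas phase, the change from B3LYP-D3(BJ)/def2-SVP to B3LYP-D3(BJ)/6-31G(d)//B3LYP-D3(BJ)/def2-SVP moves the barrier, counted from the separated molecules, by 0.9 kcal/mol, which counts as about the same. Keep that basis set and take another functional, and in electronic energy in the gas phase, the change from B3LYP-D3(BJ)/def2-SVP to M06-2X/6-31G(d)//B3LYP-D3(BJ)/def2-SVP moves the barrier, counted from the separated molecules, by 0.3 kcal/mol, which counts as about the same. Now a different basis set comes in: in electronic energy in the gas phase, the change from B3LYP-D3(BJ)/def2-SVP to M06-2X/def2-TZVP//B3LYP-D3(BJ)/def2-SVP raises the barrier, counted from the separated molecules, by 4.0 kcal/mol. Keep that basis set for the final case, where in electronic energy in the gas phase, the change from B3LYP-D3(BJ)/def2-SVP to ωB97M-V/def2-TZVP//B3LYP-D3(BJ)/def2-SVP raises the barrier, counted from the separated molecules, by 4.0 kcal/mol.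

And the barriers themselves, in the same order? On the geometries optimised at B3LYP-D3(BJ)/def2-SVP, the saddle point's and those of the minima on both sides, the barrier in electronic energy above the separated molecules in the gas phase comes to 11.7 kcal/mol at B3LYP-D3(BJ)/def2-SVP, 20.6 kcal/mol at B3LYP/6-31G(d), 10.8 kcal/mol at B3LYP-D3(BJ)/6-31G(d), 11.3 kcal/mol at M06-2X/6-31G(d), 15.7 kcal/mol at M06-2X/def2-TZVP and 15.7 kcal/mol at ωB97M-V/def2-TZVP.

What about the two sides of the reaction? The geometry's own level comes first, with a reaction energy in electronic energy between the separate, relaxed molecules of the two sides at B3LYP-D3(BJ)/def2-SVP in the gas phase that comes to -13.8 kcal/mol. Next you have a reaction energy in electronic energy between the separate, relaxed molecules of the two sides at B3LYP/6-31G(d)//B3LYP-D3(BJ)/def2-SVP in the gas phase that comes to -6.3 kcal/mol. Beside it stands a reaction energy in electronic energy between the separate, relaxed molecules of the two sides at B3LYP-D3(BJ)/6-31G(d)//B3LYP-D3(BJ)/def2-SVP in the gas phase that comes to -15.8 kcal/mol. Then you read a reaction energy in electronic energy between the separate, relaxed molecules of the two sides at M06-2X/6-31G(d)//B3LYP-D3(BJ)/def2-SVP in the gas phase that comes to -20.1 kcal/mol. After that comes a reaction energy in electronic energy between the separate, relaxed molecules of the two sides at M06-2X/def2-TZVP//B3LYP-D3(BJ)/def2-SVP in the gas phase that comes to -14.5 kcal/mol. Your final entry is a reaction energy in electronic energy between the separate, relaxed molecules of the two sides at ωB97M-V/def2-TZVP//B3LYP-D3(BJ)/def2-SVP in the gas phase that comes to -18.1 kcal/mol.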